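The groups on and next to the reacting atoms can be read straight off the drawing of the step, `Brc1ccc(/[CH:4]=[CH:1]\[CH2:3][SiH3:6])cc1>>Brc1ccc([C@H:4]([SiH3:6])[CH:1]=[CH2:3])cc1`. On the left, the silicon atom Si6 carries three hydrogens and sits on C3, a methylene carbon. C3 is bonded to C1, and C1 is joined by a double bond to C4. C1 carries one hydrogen and has no substituent beyond its two carbon neighbours. C4 carries one hydrogen and a bromophenyl group, with the bromine para to C4 on the ring. The double bond is drawn cis, with the bromophenyl group and C3 on the same side. The silyl group therefore sits on a saturated carbon next to the double bond, and the aryl group sits on the other end of that double bond. On the right, C4 carries four different groups: hydrogen, the silyl group, the bromophenyl group and a vinyl group made of C1 and C3. As drawn, from left to right, this step is a 1,3-silyl shift of an allylsilane.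

One bond forms and one breaks. Si6-C4 forms, and Si6-C3 breaks. The two carbon-carbon bonds of the chain change places in the drawing: C3-C1 rises to a double bond, and C1-C4 drops to a single bond. The silyl group has therefore moved from one end of the three-carbon chain to the other, and the chain itself stays connected in the order C4, C1, C3. C3 keeps its two hydrogens and ends up as the terminal methylene of the vinyl group. C1 stays the middle carbon and keeps its hydrogen. C4 keeps its hydrogen and its bond to the aryl ring, and it becomes a saturated carbon bearing silicon. Si6 keeps its three hydrogens and has one carbon neighbour on each side of the arrow. The ring and its bromine change none of their bonds as drawn. Reactant and product are isomers, and neither carries a formal charge. The reactant has no stereocentre, whereas the product has one at C4, drawn as a single configuration.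

At B3LYP-D3(BJ)/def2-SVP in the gas phase: electronic energies, counted from the minimum at the reactant end of the path; a bond's progress is the share made of its change in Wiberg bond order between the path's two ends. 47.2 kcal/mol is the barrier, +4.2 kcal/mol the reaction energy. The saddle point has Si6-C4 at 2.40 Å (bond order 0.21) and Si6-C3 at 2.42 Å (bond order 0.21). At the saddle point the two forming and breaking bonds have come 49% of their way on the mean; its class, 45 steps computed alike, has a median of 52%, with eight of ten from 50% to 54%: this step lies at the lower edge of that span, within a point of its end. Cut in two at their median reaction energy, +4.2 kcal/mol, these steps part so: the less uphill half has its saddle points at a median of 51%, the other half at 53%: in this class the bonds have come less far at the saddle points of the less uphill steps; this step is of the less uphill half. The 116 classes computed alike, cut in three by their median reaction energies: in the most downhill third (-107.7 kcal/mol to -31.9 kcal/mol) the classes' saddle points lie at a median of 27%, in the middle third at 40%, in the third at the uphill end (-6.0 kcal/mol to +37.8 kcal/mol) at 51%; this step's class, at +4.2 kcal/mol, is of the last third; for related steps textbooks know this direction, the more downhill the earlier the saddle point, as the Hammond postulate. Of every 100 steps of this step's class 0 have the bond in Si6-C4's place further along at the saddle point, 100 the one in Si6-C3's place, and in 0 the two are level or no call can be made; in this step Si6-C3 is the further along. Eight of ten or more of the steps of this step's class keep within 2 points of its median; allow for as much on a next step of the class; less far the less uphill that next step is.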